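`C[C:1](C)(/[CH:4]=[CH:9]/c1ccco1)[S:3][C:2]#[N:5]`

Let us put on the board the ring of six atoms in which the bonds change: C1, C4, C9, N5, C2 and S3. We write the step out with its labels: `C[C:1](C)(/[CH:4]=[CH:9]/c1ccco1)[S:3][C:2]#[N:5]>>C[C:1](C)=[CH:4][C@@H:9](c1ccco1)[N:5]=[C:2]=[S:3]`.

As drawn, from left to right, this step is a [3,3]-sigmatropic rearrangement of an allylic cyanate or thiocyanate to an isocyanate or isothiocyanate.

We read the left side slowly. C1 carries two methyl groups, S3 and C4. C4 is joined to C9 by a double bond, and C9 bears the furan ring. S3 is joined to C2, and C2 is joined to N5 by a triple bond. Now the right side. N5 is bonded to C9, so N5-C9 forms. S3 now stands apart from C1, so S3-C1 breaks. C1-C4 rises to a double bond and C4-C9 drops to a single bond. C2-S3 rises to a double bond as well, while N5-C2, triple on the left, is drawn double on the right. The furan ring and both methyl groups are drawn alike on the two sides.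

All of this belongs to one step, and one saddle point stands between the two structures. How high is it? When we say "the barrier", which number do we mean? From which minimum do we count, and how far does the number move when we take the same structures to another level?

We need a convention to begin with: the level is ωB97M-V/def2-TZVP//B3LYP-D3(BJ)/def2-SVP in the gas phase, the energies are given in electronic energy and a barrier is counted from the reactant at its lowest located minimum, unless something else is named. On that footing, the calculation gives a barrier that comes to 22.6 kcal/mol above the reactant at its lowest located minimum, in electronic energy at ωB97M-V/def2-TZVP//B3LYP-D3(BJ)/def2-SVP in the gas phase.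

One molecule goes in and one comes out. What, then, of the minimum at the reactant end of the path, a starting point of its own? Counted from there, we have a barrier that comes to 22.6 kcal/mol above the minimum at the reactant end of the path, in electronic energy at ωB97M-V/def2-TZVP//B3LYP-D3(BJ)/def2-SVP in the gas phase.

Now let us hold the structures still and change the level. With the saddle point and the minima on both sides kept as optimised at B3LYP-D3(BJ)/def2-SVP, the barrier in electronic energy above the reactant at its lowest located minimum in the gas phase comes to 13.4 kcal/mol at B3LYP-D3(BJ)/def2-SVP, 13.6 kcal/mol at B3LYP-D3(BJ)/def2-TZVP, 17.1 kcal/mol at PBE0-D3(BJ)/def2-SVP and 22.6 kcal/mol at ωB97M-V/def2-TZVP.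

We measure each move against the level on which the geometries were optimised. Here is the first move. Going from B3LYP-D3(BJ)/def2-SVP to B3LYP-D3(BJ)/def2-TZVP//B3LYP-D3(BJ)/def2-SVP, in electronic energy in the gas phase, moves the barrier, counted from the reactant at its lowest located minimum, by 0.2 kcal/mol: the two values count as about the same. Here is the second. Going from B3LYP-D3(BJ)/def2-SVP to PBE0-D3(BJ)/def2-SVP//B3LYP-D3(BJ)/def2-SVP, in electronic energy in the gas phase, raises the barrier, counted from the reactant at its lowest located minimum, by 3.7 kcal/mol.

Where does the step lead, on the far side of the saddle point? The path ends with a -3.4 kcal/mol reaction energy between the minima at the two ends of the path, in electronic energy at B3LYP-D3(BJ)/def2-SVP in the gas phase. It also ends with a 1.5 kcal/mol reaction energy between the minima at the two ends of the path, in electronic energy at ωB97M-V/def2-TZVP//B3LYP-D3(BJ)/def2-SVP in the gas phase.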